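Start with the structures as drawn: `c1coc([C:4]2=[CH:10][CH2:12][CH2:5][CH:9]=[CH:7]2)c1.O=C1OC(=O)[CH:2]=[CH:6]1>>c1coc(-[c:4]2[cH:7][cH:9][cH:5][cH:12][cH:10]2)c1.O=C1OC(=O)[CH2:2][CH2:6]1`. Look at the left side. You have a six-membered ring, and C4 in it carries a furan ring. C4 is double-bonded to C10, and C10 sits next to C12. C12 and C5 are neighbours in the ring, and each holds a hydrogen that moves in the drawing: H12 on C12, H5 on C5. And the partner? Its double bond C6-C2 lies in a five-membered ring, with a carbonyl group on each of the two carbons.

As drawn, from left to right, this step is a transfer of two hydrogens from a dihydroarene to an alkene, drawn as one step.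

Which bonds change as drawn? H12-C12 and C5-H5 break, H12-C6 and H5-C2 form, and C6-C2 drops to a single bond. On the right, the six-membered ring is a benzene ring that still carries the furan ring at C4.

Where does the calculation come in? The saddle point and the minima on both sides were optimised at B3LYP-D3(BJ)/def2-SVP, and every other level here is a single point on those geometries. That leaves you two questions. How high is the barrier? And how far does that number differ from level to level?

What follows is electronic energy at B3LYP-D3(BJ)/def2-SVP in the gas phase wherever nothing else is named, with each barrier counted from the separated molecules. The calculation gives a barrier of 15.5 kcal/mol in electronic energy above the separated molecules at B3LYP-D3(BJ)/def2-SVP in the gas phase. What comes out when you keep the functional and take another basis set? You get a barrier of 17.7 kcal/mol in electronic energy above the separated molecules at B3LYP-D3(BJ)/6-31G(d)//B3LYP-D3(BJ)/def2-SVP in the gas phase. And the third level, where functional and basis set both differ? There you find a barrier of 25.5 kcal/mol in electronic energy above the separated molecules at M06-2X/6-311+G(d,p)//B3LYP-D3(BJ)/def2-SVP in the gas phase.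

Now the two sides themselves: how far apart do they lie? You start from a reaction energy in electronic energy between the separate, relaxed molecules of the two sides at B3LYP-D3(BJ)/def2-SVP in the gas phase that comes to -39.0 kcal/mol. The second level brings a reaction energy in electronic energy between the separate, relaxed molecules of the two sides at B3LYP-D3(BJ)/6-31G(d)//B3LYP-D3(BJ)/def2-SVP in the gas phase that comes to -38.8 kcal/mol. The third brings a reaction energy in electronic energy between the separate, relaxed molecules of the two sides at M06-2X/6-311+G(d,p)//B3LYP-D3(BJ)/def2-SVP in the gas phase that comes to -38.4 kcal/mol.

Back to the barrier, and to the shifts, in the same order of levels. With the basis set changed, set against B3LYP-D3(BJ)/def2-SVP, B3LYP-D3(BJ)/6-31G(d)//B3LYP-D3(BJ)/def2-SVP raises the barrier, counted from the separated molecules, by 2.1 kcal/mol, both in electronic energy in the gas phase. And for the last level, set against B3LYP-D3(BJ)/def2-SVP, M06-2X/6-311+G(d,p)//B3LYP-D3(BJ)/def2-SVP raises the barrier, counted from the separated molecules, by 10.0 kcal/mol, both in electronic energy in the gas phase.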